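In `[CH:7]#[N+:3][NH-:1].C[C:2]([N+](=O)[O-])=[CH2:6]>>C[C@:2]1([N+](=O)[O-])[CH:7]=[N:3][NH:1][CH2:6]1`, C7-C2 and N1-C6 have to be made, while C2-C6 drops to a single bond and C7-N3 drops to a double bond. As drawn, from left to right, this step is a 1,3-dipolar cycloaddition of a nitrile imine to an alkene. The partner `[CH:7]#[N+:3][NH-:1]` is a chain of three heavy atoms: C7 bears one hydrogen and is triple-bonded to N3, which carries a positive formal charge, and N1 at the other end bears one hydrogen and a negative formal charge. The partner `[CH2:6]=[C:2](C)[N+](=O)[O-]` has a methylene end at C6, and its other alkene carbon, C2, bears a methyl group and a nitro group. The product `C[C@:2]1([N+](=O)[O-])[CH:7]=[N:3][NH:1][CH2:6]1` is a five-membered ring of C2, C7, N3, N1 and C6, with the formal charges of N3 and N1 gone. In this ring C2 is a stereocentre, drawn as one configuration. Reaction energies are differences between the separate, relaxed molecules of the two sides; only the level of the energy changes: the geometries are those of B3LYP-D3(BJ)/def2-SVP; electronic energies in the gas phase are used throughout. This step's reaction energy is -61.6 kcal/mol at B3LYP-D3(BJ)/def2-SVP and -55.3 kcal/mol at B3LYP-D3(BJ)/def2-TZVP; the shift is +6.3 kcal/mol. Within the class, over 323 counted steps, the median shift is +6.8 kcal/mol, with eight of ten between +5.8 kcal/mol and +9.1 kcal/mol; among those counted, this step lies inside that span. Given a further step of the class, the reaction energy at B3LYP-D3(BJ)/def2-TZVP is estimated as the one at B3LYP-D3(BJ)/def2-SVP plus 6.8 kcal/mol, usually to within 2.3 kcal/mol, as far as that span reaches from the median; the margin tells how well the one level can stand in for the other in this class, not how accurate either is. This step by the rule: -61.6 kcal/mol plus 6.8 kcal/mol comes to -54.8 kcal/mol; at B3LYP-D3(BJ)/def2-TZVP the calculation gives -55.3 kcal/mol; the difference, 0.5 kcal/mol, is inside the margin.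

How often such an estimate holds was counted on some computed cases of the class; for further cases it may hold less often.

With the geometries unchanged, a better level, ωB97M-V/def2-TZVP, gives this step a reaction energy of -66.6 kcal/mol.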